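Given `[H]/N=[CH:7]\[N:1](N)[C@@H:6](N)[CH:5]=C>>N/[N:1]=[CH:6]\N.[H]/N=[CH:7]\[CH:5]=C`, the forecaster pictured a reshuffling within the four-atom chain C7-N1-C6-C5, in which C7 would walk from N1 to C5. In the reactant, N1 carries an amino group, the imine carbon C7 and the carbon C6. C6 bears a second amino group and C5, and C5 is the inner carbon of a vinyl group. As drawn, N1-C7 and C6-C5 break, the new bond C7-C5 forms, and C6-N1 rises to a double bond. One product keeps N1 and C6, and the other keeps C7 and C5.

The forecaster reasoned that no cyclic six-electron array would be available. The four centres would have to pass through a tight arrangement of roughly four members, with two single bonds partly broken and one partly made. The forecaster judged that such an exchange would be poorly matched in its orbitals. The substituents were expected to help to a degree. The forecaster assumed that the amino group on C6 and the nitrogen N1 would stabilise the developing double bond and any positive character on C6. The forecaster mistakenly thought that the vinyl group would let the carbon end of the breaking bond delocalise, but the orbital freed on C5 is orthogonal to the vinyl π bond. The imine nitrogen on C7 was expected to accept charge. The forecaster pictured a polarised transition state, with heterolysis of C6-C5 bridged by the incipient C7-C5 bond. That polarisation was thought to lower the barrier, but it could not remove the cost of the four-centre geometry. A figure for the barrier was guessed from that balance. C6-C5 was expected to stretch the more, since the amino stabilisation should drive that cleavage. N1-C7 should stretch less, since its breaking would gain less from the substituents. With bond making and breaking both partial, the forecaster concluded that the transition state would sit centrally.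

The transition state of this step carries a single imaginary frequency of 504i cm-1. Its height is the next question. What follows is electronic energy at ωB97M-V/def2-TZVP on geometries from B3LYP-D3(BJ)/def2-SVP in the gas phase wherever nothing else is named, with each barrier counted from the minimum at the reactant end of the path. This step has an 83.5 kcal/mol barrier in electronic energy above the minimum at the reactant end of the path at ωB97M-V/def2-TZVP//B3LYP-D3(BJ)/def2-SVP in the gas phase. The blind forecast of 45.0 kcal/mol for the barrier in electronic energy above the minimum at the reactant end of the path at ωB97M-V/def2-TZVP//B3LYP-D3(BJ)/def2-SVP in the gas phase lies 38.5 kcal/mol under the calculated value. The same step comes with a reaction energy of 3.5 kcal/mol in electronic energy between the minima at the two ends of the path at ωB97M-V/def2-TZVP//B3LYP-D3(BJ)/def2-SVP in the gas phase.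

The geometry of the saddle point comes next, beginning with the breaking carbon-carbon link, which runs from a C6-C5 distance of 1.51 Å at the reactant end of the path to a C6-C5 distance of 2.18 Å at the transition state. The forecast of 2.10 Å for C6-C5 is 0.08 Å shorter than the calculated value and counts as a hit. The breaking carbon-nitrogen link runs from an N1-C7 distance of 1.38 Å at the reactant end of the path to an N1-C7 distance of 1.49 Å at the transition state. The forecast of 1.90 Å for N1-C7 is 0.41 Å longer than the calculated value. For the new carbon-carbon link, the optimised structures have a C7-C5 distance of 1.83 Å and a C7-C5 distance of 1.47 Å at the product end of the path.

Distances alone leave open how far each bond has travelled, and bond orders take up that question. The bond orders are of Wiberg's kind, in the IAO basis and the charges are IAO charges, at B3LYP-D3(BJ)/def2-SVP. The saddle point has C7-C5 with a bond order of 0.59 at the transition state, C6-C5 with a bond order of 0.29 and N1-C7 with a bond order of 0.87. Beside these stands C6-N1 with a bond order of 1.17. Measured against the two ends of the path, C7-C5 has made 54% of its change in bond order, C6-C5 has made 71% of its change in bond order and N1-C7 has made 25% of its change in bond order. The motion of the saddle point tells the same bonds apart: of the stretching of the three forming and breaking bonds in the imaginary mode, N1-C7 makes up 4%. Along the path N1-C7 lags behind C6-C5, and along the path N1-C7 lags behind C7-C5. Along the path the bonds change in one stage, with a synchronicity of 0.75 at the transition state. The three forming and breaking bonds have made 50% of their change in bond order on average at the transition state. The blind forecast that the transition state would be central holds: this is a central transition state.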